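The bonds to be made and broken are named by the atom labels of the reaction `[H]/N=[CH:4]/C.C[C:8](C)=[NH:2]>>[H]/N=[C:4](/C)[NH:2][CH:8](C)C`. The steps classed with this one are steps that start from two molecules, taken from a public data set and computed anew; they share one pattern of bonds with it: a carbon-hydrogen bond forms, a carbon-nitrogen bond forms, a carbon-hydrogen bond breaks and a carbon-nitrogen double bond becomes a single bond. In the steps of one class the same bonds change and the same ones share an atom; the members have at most 9 non-hydrogen atoms.

C8-H4 forms, N2-C4 forms, C4-H4 breaks and C8-N2 drops to a single bond. The molecule that carries C4 is the imine of acetaldehyde, `[H]/N=[CH:4]/C`, an open chain of two carbons and one nitrogen. C4 is its imine carbon: it bears H4, a methyl group and a double bond to a nitrogen that has one hydrogen and no label in the reaction. The molecule that carries C8 is the imine of acetone, `C[C:8](C)=[NH:2]`. C8 is its imine carbon and bears two methyl groups and the double bond to N2, with no hydrogen on it as drawn, while N2 bears one hydrogen. Both reactants are neutral as drawn, and the step joins these two molecules into one. At the saddle point the reacting atoms H4, C4, N2 and C8 form a ring of four atoms. The product is an amidine, `[H]/N=[C:4](/C)[NH:2][CH:8](C)C`, whose new bond is N2-C4, joining the two carbon frames: C4 now bears N2 where H4 stood, N2 bears C4, C8 and its hydrogen, and C8 bears the former H4 beside its two methyl groups.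

Barriers from the separated molecules, in electronic energy, in the gas phase, on geometries optimised at B3LYP-D3(BJ)/def2-SVP. At M06-2X/def2-TZVP this step's barrier is 71.8 kcal/mol, at ωB97M-V/def2-TZVP 72.8 kcal/mol: a move by +1.0 kcal/mol. For that change the class's median is +0.1 kcal/mol over 32 steps computed alike; eight of ten lie between -1.1 kcal/mol and +0.7 kcal/mol; this step lies over the upper end of that span. In the median the class hardly moves, by +0.1 kcal/mol: what matters is the allowance; for a next step computed alike expect the barrier at ωB97M-V/def2-TZVP within 1.2 kcal/mol of its barrier at M06-2X/def2-TZVP plus the class's median: of the steps counted, eight of ten or more bear that out. This step's own barriers, 71.8 kcal/mol at M06-2X/def2-TZVP and 72.8 kcal/mol at ωB97M-V/def2-TZVP, differ by 1.0 kcal/mol; the sum with the median, 71.9 kcal/mol, is 0.9 kcal/mol off, within the allowance; the allowance is the greater distance from the median to an end of the span, so a step past the end nearer the median may still lie within it. This step is one of the 32 steps counted.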